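`C/[N:6]=[N+:1](\C)[N-:3]C(=O)C(F)F.C[C:8]#[CH:7]`

A methyl group sits on N6, a second methyl group on N1 and a difluoroacetyl group on N3, while on the other partner a methyl group sits on C8 and a lone hydrogen on C7: `C/[N:6]=[N+:1](\C)[N-:3]C(=O)C(F)F.C[C:8]#[CH:7]>>C[N:6]1[N:1](C)[N:3](C(=O)C(F)F)[CH:7]=[C:8]1C`. The step drawn here, read from left to right, is a 1,3-dipolar cycloaddition of an azimine to an alkyne.

Take the azimine `C/[N:6]=[N+:1](\C)[N-:3]C(=O)C(F)F` atom by atom. It is an open chain of three nitrogens: N6, N1 and N3. N6 carries its methyl group and is drawn with a double bond to N1. N1, the middle nitrogen, also carries a methyl group and bears the formal plus charge. N3 bears the formal minus charge and is joined to N1 by a single bond. The carbon attached to N3 is a carbonyl carbon, and that carbonyl carbon in turn carries a carbon with two fluorines and one hydrogen. One end of the nitrogen chain therefore has an acyl group on it, and the other end has a plain methyl group.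

The alkyne `[CH:7]#[C:8]C` is propyne, a chain of three carbons. Its triple bond lies between C8 and C7. C8 is the inner carbon, the one with the methyl group; C7 is the terminal carbon, the one with the hydrogen.

Now the changes, read from the two drawings. N6-C8 forms between the methyl-bearing nitrogen and the methyl-bearing alkyne carbon. N3-C7 forms between the acylated nitrogen and the terminal carbon. No bond breaks. N6-N1 drops to a single bond, and C8-C7 goes from the triple bond of the alkyne to the double bond of the product. The formal charges on N1 and N3 are gone in the product `C[C:8]1=[CH:7][N:3](C(=O)C(F)F)[N:1](C)[N:6]1C`, which is drawn neutral throughout. Its ring runs through N6, N1, N3, C7 and C8, and every group stays on the atom that brought it: methyl on N6, N1 and C8, the difluoroacetyl group on N3, the hydrogen on C7. At the saddle point the reacting atoms form a ring of five atoms: N6, N1, N3, C7 and C8.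

Counted from the complex of the two partners, the energies are electronic, at B3LYP-D3(BJ)/def2-SVP in the gas phase; how far a bond has come is measured by the share made of its change in Wiberg bond order from end to end of the path. 13.7 kcal/mol is the barrier, -53.6 kcal/mol the reaction energy. The saddle point in numbers: N6-C8 2.17 Å (bond order 0.33) and N3-C7 2.12 Å (bond order 0.32). 31%: so far, on the mean, the two forming bonds have come at the saddle point; over 158 steps of the class, computed alike, the median is 30%, and the middle eight tenths run from 28% to 32%: this step lies at the upper edge of that span, within a point of its end. Of these steps the half with a reaction energy of -51.5 kcal/mol or under has its saddle points at a median of 29%, the other half at 30%: within a point of each other: in this class the two halves do not part; this step is of the more downhill half. Its class beside two others computed alike, in the order of their median reaction energies; each gives that median and the median of how far the bonds have come at the saddle points: this step's own class, 158 steps: -51.5 kcal/mol, 30%; 90 steps of the kind a Wolff rearrangement: -23.2 kcal/mol, 40%; 508 steps of the kind a [1,5]-sigmatropic hydrogen shift: -3.4 kcal/mol, 49%. In this step's class the bonds have come within 2 points of the class's median in eight of ten or more of the steps: so much to allow for on a next step of the class. At the more reliable ωB97M-V/def2-TZVP the median reaction energy for the Wolff rearrangement would be about -33 kcal/mol in place of -23.2 kcal/mol.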